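`CC(=O)O[C@H:1]1[CH2:4][CH:3]=[N:5]1`

Which bonds have to be made and broken among C1, C3, C4 and N5 in `CC(=O)O[C@H:1]1[CH2:4][CH:3]=[N:5]1>>CC(=O)O/[CH:1]=[N:5]/[CH:3]=[CH2:4]`?

As drawn, from left to right, this step is a four-electron ring opening of a 1-azetine.

What is the reactant? It is a four-membered ring of three carbons and one nitrogen, with C1, C4, C3 and N5 in that sequence around the ring. C3 and N5 share the one double bond of the ring, and C1 and C4 are saturated carbons.

What sits on each ring atom? C1 bears one hydrogen and an acetoxy group, joined through its oxygen, and it is a stereocentre with its configuration given in the drawing. C4 is a methylene carbon with two hydrogens. C3 bears one hydrogen. N5 carries no substituent and is bonded to C1 and C3 alone.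

Which bonds change? One bond breaks: C4-C1, the ring bond between the carbon with the acetoxy group and the methylene carbon. No bond forms between atoms that were apart. Three bonds change order between atoms that stay joined. C4-C3 rises to a double bond, N5-C1 rises to a double bond, and C3-N5 drops to a single bond. No hydrogen changes its atom, and the acetoxy group stays on C1.

What is new in the product? It is an open chain with two new double bonds. C4 is now a methylene end, and C1 is no longer a stereocentre. The new double bond at C1 is drawn with the acetoxy group and C3 on opposite sides.

Gas phase, electronic energies, barriers from the reactant at its lowest located minimum; the geometries come from B3LYP-D3(BJ)/def2-SVP. Between B3LYP/def2-SVP and B3LYP-D3(BJ)/def2-SVP this step's barrier moves by +0.1 kcal/mol: from 26.1 kcal/mol to 26.2 kcal/mol. The class's own record, 328 steps computed alike: a median move of -0.3 kcal/mol, eight of ten from -1.3 kcal/mol to +0.3 kcal/mol: this step lies inside that span. A small median move, -0.3 kcal/mol: on a next step of this class computed alike allow for 1.0 kcal/mol around the barrier at B3LYP/def2-SVP with the median added: so near the sum came to the barrier at B3LYP-D3(BJ)/def2-SVP in eight of ten or more of these steps. On this step itself 26.1 kcal/mol with the median added gives 25.8 kcal/mol, 0.4 kcal/mol from the 26.2 kcal/mol at B3LYP-D3(BJ)/def2-SVP: within that allowance.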